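What the forecaster had in hand was the pair of drawn structures and the list of bonds that change. The reactant `C[CH:5]1[C:6](=O)[C:3](N)=[C:4]1O` is a ring of four carbon atoms: C5 carries a methyl group, C6 is a carbonyl carbon, C3 bears an amino group and C4 a hydroxy group. The product `C/[CH:5]=[C:4](\O)[C:3](N)=[C:6]=O` is an open chain. In the drawings, C5-C6 breaks, C5-C4 rises to a double bond, C4-C3 drops to a single bond, and C6-C3 rises to a double bond, so that C6 ends as the middle carbon of a cumulated unit with its oxygen. The four reacting atoms are those of the ring itself.

From these structures the forecaster read the step as a thermal ring opening in which four electrons are reorganised. For the barrier, the reasoning started from the unsubstituted parent ring ketone as a reference value. The amino group on C3 was mistakenly expected to stabilise the developing cumulated unit by pushing electron density toward it (a pi donor on that carbon in fact destabilises a ketene), and the hydroxy group on C4 was expected to conjugate with the emerging double bond to C5; both effects should, in the forecaster's view, pull the barrier somewhat below that of the parent. For the geometry, the forecaster reasoned that conrotatory openings of this kind should typically reach their saddle point near the middle of the path, with the breaking bond stretched beyond a single bond and the new pi bonds only partly made. One would then expect a transition state that is central, and an intermediate length for the breaking bond.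

The calculation was carried out at B3LYP-D3(BJ)/def2-SVP in the gas phase. At this level, the path runs in one stage. The geometry along it shows C5-C6 at 1.57 Å at the reactant end of the path and then C5-C6 at 2.20 Å at the transition state. The bond orders address how much of the change has taken place at the saddle point: C5-C6 has come 62% of the way from its reactant to its product Wiberg bond order. The remaining ring bonds show a Wiberg bond order (IAO basis) of 1.31 for C5-C4, a Wiberg bond order (IAO basis) of 1.26 for C4-C3 and a Wiberg bond order (IAO basis) of 1.31 for C6-C3. As for the energies, this level gives a barrier of 26.0 kcal/mol in electronic energy above the minimum at the reactant end of the path, and for the whole step a reaction energy of 11.0 kcal/mol in electronic energy.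

The verdicts can now be taken item by item. On the energy: the forecast of 26.0 kcal/mol for the barrier in electronic energy came out exactly right, which counts as a hit. On the breaking bond: the blind forecast of 2.10 Å for C5-C6 at the transition state came out 0.10 Å too short, which counts as a hit. On the place of the saddle point along the path: the blind forecast that the transition state would be central does not hold: this is a late transition state.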